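Trust nothing that cannot be checked, and begin with what is drawn: the first reaction is `N/[CH:1]=[CH:2]\[CH:5]=[CH2:3].N[CH:13]=O>>N[C:13](=O)[CH:1](N)/[CH:2]=[CH:5]\[CH3:3]`, and the second reaction is `O[CH:10]=[CH2:9].C=[C:7]1N(C)[C:4]1=O>>C=[C:7]1N(C)[C:4](=O)[CH2:9][CH:10]1O`.

Take the first reaction atom by atom. Two molecules go in. One is a chain of four carbons, running C1, C2, C5, C3, with double bonds at C1-C2 and C3-C5 and an amino group on C1. C3 is the methylene end of that chain, and C2 and C5, the inner carbons, carry one hydrogen each. The other molecule is formamide: a carbonyl carbon, C13, that holds an oxygen, an amino group and one hydrogen, H13.

Now check the right-hand side against that list. C13 still holds its oxygen and its amino group, but H13 is gone from it and C1 stands in its place. So C1-C13 forms and C13-H13 breaks. On the right the former H13 is bonded to C3, at the other end of the chain: C3-H13 forms. What was a methylene end is now a methyl group. Inside the chain three bonds change order: C1-C2 drops to a single bond, C2-C5 rises to a double bond, and C3-C5 drops to a single bond. The tally is two bonds that form, one that breaks and three that change order. Count the bonds to hydrogen on each side of the arrow and the total is unchanged: one carbon-hydrogen bond goes, one comes, and every other hydrogen stays on its atom, the four of the two amino groups among them. On the right one molecule stands where two went in, with five carbons in an unbroken row from C13 to C3: an amide at one end, a methyl group at the other. C1 now bears four different groups: its hydrogen, its amino group, C13 and C2. At the transition state the reacting atoms form a ring of six atoms: C1, C2, C5, C3, H13 and C13. How much does it take to get from the two molecules to that ring of six atoms?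

The level is ωB97M-V/def2-TZVP on geometries from B3LYP-D3(BJ)/def2-SVP in the gas phase throughout; each barrier is counted from the separated molecules. A frequency calculation at B3LYP-D3(BJ)/def2-SVP gives the zero-point and thermal terms; the temperature is 298.15 K. The barrier of the first reaction, kind by kind, in kcal/mol: 42.3 (electronic energy), 40.8 (with zero-point energy), 40.1 (enthalpy), 53.2 (free energy, harmonic, 1 atm), 51.5 (free energy, low modes after Grimme, 1 M).

Turn to the second reaction and begin again from the atoms. One molecule going in is vinyl alcohol, with a double bond C10-C9: C10 carries the hydroxyl group and C9 is the methylene end. The other is a three-membered ring of C4, C7 and a nitrogen. The nitrogen bears a methyl group, C4 is a carbonyl carbon, and C7 carries a methylene group outside the ring, joined by a double bond.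

Read across the arrow: C4-C7 breaks, C10-C7 forms, C9-C4 forms, and C10-C9 drops to a single bond. That is two bonds that form, one that breaks and one that changes order. The three-membered ring is open at C4-C7, and the two carbons of vinyl alcohol now stand between C4 and C7. The product holds a five-membered ring of C4, C9, C10, C7 and the nitrogen. Everything outside the ring is still in place: the oxygen on C4, the hydroxyl group on C10, the methylene group on C7, the methyl group on the nitrogen. Every hydrogen stays on the atom that held it: C9 keeps two, C10 keeps one, and the hydroxyl group keeps its own. At the transition state the reacting atoms form a ring of four atoms: C10, C9, C4 and C7. And how much does it take to get from these two molecules to that ring of four atoms?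

The barrier of the second reaction, kind by kind, in kcal/mol: 37.3 (electronic energy), 38.3 (with zero-point energy), 37.5 (enthalpy), 51.0 (free energy, harmonic, 1 atm), 49.3 (free energy, low modes after Grimme, 1 M). Moving the standard state from 1 atm to 1 M lowers both free-energy barriers by 1.9 kcal/mol at 298.15 K (RT ln 24.46): in each reaction two molecules become one saddle point. Apart from the standard state, the last step moves the first reaction's barrier by about +0.1 and the second's by about +0.2 kcal/mol: the low modes' treatment after Grimme.

Back to the drawings, set beside each other. Each shows two molecules going in and one coming out, two bonds that form and one that breaks, and one carbonyl group that comes through intact. The drawings part in other places. The first has one new bond between carbons and one new bond from carbon to hydrogen; the second has two new bonds between carbons. The first has no ring on either side of its arrow, the second a ring on both sides. Put the two lists of changing bonds next to each other: in the first reaction a hydrogen is among the atoms whose bonds form or break, in the second reaction none is; both start from two molecules and end as one; the two are paired because their electronic barriers lie within 5.0 kcal/mol, their heavy atoms within three, they share no molecule and are not of one class. The first reaction's barrier is the higher in both: by 5.0 kcal/mol in electronic energy and by 2.2 kcal/mol in free energy (low modes after Grimme, 1 M), a gap narrower by 2.8 kcal/mol. Step by step, the first reaction's barrier less the second's changes by -2.5 with zero-point energy, by +0.1 on the way to enthalpy, by -0.4 on the way to free energy and by 0.0 kcal/mol in the last step: together -2.8 kcal/mol, from +5.0 kcal/mol in electronic energy to +2.2 kcal/mol in free energy (low modes after Grimme, 1 M); a plus raises the first reaction's barrier against the second's. The largest of the four parts is that of zero-point energy; among pairs of this kind (a hydrogen at the changing bonds in one reaction alone; both from two molecules to one) drawn as this one is, computed alike, in which one step leads at all, it is that step in 57 of every 100. Adding zero-point energy moves the first reaction's barrier by -1.5 and the second reaction's by +1.0 kcal/mol: the first reaction's step is the lower by 2.5 kcal/mol.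

The bond C13-H13 sits in formamide, where it joins the carbonyl carbon to the hydrogen that C3 holds on the right. The first reaction has ten modes above 2,500 cm-1 in the two separate molecules and nine at the saddle point; the second has nine and nine; in both the first count equals the number of bonds to hydrogen atoms; in the first reaction one bond to hydrogen breaks, C13-H13, and one such mode is missing at the saddle point; in the second reaction none breaks and none is missing. Every hydrogen in the two drawings sits on a carbon, a nitrogen or an oxygen, and the stretches of those bonds stand apart from everything else: the modes above 2,500 cm-1 move the first reaction's barrier by -4.6 and the second's by -0.3 kcal/mol: the first reaction's part is the lower by 4.3 kcal/mol; all other modes together move the first's by +3.1 and the second's by +1.3 kcal/mol. In our pair a hydrogen changes its partner in the first reaction, and every hydrogen of the second reaction stays on its atom: the zero-point step is the lower where a hydrogen is among the atoms whose bonds form or break, as in 67 of 100 pairs of this kind; here every pair of the kind is counted, whichever step leads, and only the two zero-point steps are compared. In the first reaction one stretch of a bond to hydrogen, a mode above 2,500 cm-1, is there in the two separate molecules and not at the saddle point: that of the bond that breaks; its zero-point energy comes off the barrier; of the 4.3 kcal/mol that the modes above 2,500 cm-1 put between the two zero-point steps, all other modes together take back 1.8 kcal/mol.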